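Take the step as drawn, and look at what sits on the reacting atoms: `Brc1ccc(C[C:2]#[CH:3])cc1.C[B:7](Cl)[Cl:4]>>C[B:7](Cl)/[C:2](Cc1ccc(Br)cc1)=[CH:3]\[Cl:4]`. As drawn, from left to right, this step is a haloboration of an alkyne, boron and the halogen adding to one side over four centres. What are you looking at on the left? `[CH:3]#[C:2]Cc1ccc(Br)cc1` is a terminal alkyne: C3 carries one hydrogen, and C2 carries a methylene group that leads to a benzene ring with a bromine para to that methylene. Its partner, `C[B:7](Cl)[Cl:4]`, has a three-coordinate boron, B7, carrying a methyl group and two chlorines, and you can call one of those chlorines Cl4. Which bonds change? C2-B7 forms, C3-Cl4 forms, and B7-Cl4 breaks, as Cl4 passes from B7 to C3. The C2-C3 triple bond drops to a double bond. And what stands on the right? In `C[B:7](Cl)/[C:2](=[CH:3]\[Cl:4])Cc1ccc(Br)cc1`, the inner alkyne carbon, C2, has the boron and the methylene group, while the terminal carbon, C3, has Cl4 and its hydrogen. Across C2-C3, B7 and Cl4 are drawn cis. All barriers rest on electronic energies from B3LYP-D3(BJ)/def2-SVP; the structures are the gas-phase ones throughout, and a solvent model is laid on them in single-point calculations; a barrier is counted from the separated molecules. For this step the calculation gives a barrier of 14.1 kcal/mol in the gas phase and of 13.2 kcal/mol in a conductor-like polarizable continuum model of toluene; the shift with the change of medium is -0.9 kcal/mol. Among the steps counted for the class, 87 in all, the shift of the barrier has -1.9 kcal/mol as its median and -3.0 kcal/mol to -0.9 kcal/mol as the span of eight in ten; this step, itself counted, lies at the upper edge of that span. As for a further step of this class, the barrier in the gas phase less 1.9 kcal/mol serves as the estimate of the one in the conductor-like model of toluene, the margin being 1.1 kcal/mol, the farthest that the span runs from its median; that margin is on the change of medium alone; with 1.1 kcal/mol of margin on 1.9 kcal/mol, eight cases of ten share the sign of the shift, while its size runs from -3.0 kcal/mol to -0.9 kcal/mol: which way is settled, how far is not. On the present step 14.1 kcal/mol less 1.9 kcal/mol comes out at 12.2 kcal/mol, while the conductor-like model of toluene gives 13.2 kcal/mol; the gap, 1.0 kcal/mol, lies inside the margin; with nothing taken off the gap would be 0.9 kcal/mol: on this step the rule does worse than leaving the barrier as it is.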